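How does the acyl shift in this amidine look, bond by bond, and how high is its barrier?

Look first at the groups as drawn in `C[C:3](=O)[N:9](C)/[CH:2]=[N:1]/C(F)F>>C[C:3](=O)[N:1](C(F)F)/[CH:2]=[N:9]/C`: N9 carries an acetyl group through its carbonyl carbon C3, and it carries a methyl group as well. C3 itself bears a methyl group and a doubly bonded oxygen. N9 is also joined to C2, the carbon between the two nitrogens, which has one hydrogen and a double bond to N1. N1 holds the difluoromethyl group, whose carbon bears two fluorines and one hydrogen. Neither nitrogen has a hydrogen on it, and no atom in the drawing has a formal charge. As drawn, from left to right, this step is a 1,3-shift of an acyl group between the two nitrogens of an amidine. Along the chain, N9 and C2 stand between C3 and N1.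

Now take the bonds one at a time. C3-N9 breaks. C3-N1 forms in the same step. C2-N1 drops to a single bond, and N9-C2 rises to a double bond. In the product, N1 is the nitrogen with three single bonds, to C3, C2 and the difluoromethyl carbon, and N9 has the double bond to C2 and its methyl group.

In this class one molecule passes through the saddle point; level, geometries and harmonic frequencies: B3LYP-D3(BJ)/def2-SVP; an ideal gas, 298.15 K, 1 atm; barriers count from the reactant at its lowest located minimum. Three terms lead from the electronic barrier to the free energy of activation: zero-point energy, thermal enthalpy, and minus the temperature times the entropy, each as a change. For this step the calculation gives 41.3 kcal/mol in electronic energy and 39.0 kcal/mol in free energy: its correction is -2.3 kcal/mol. One molecule keeps its translation and nearly all its rotation: the entropy term alone comes to -0.1 kcal/mol. Counted over 78 of the class's steps, the correction has a median of -1.4 kcal/mol; the middle four fifths reach from -2.2 kcal/mol to -0.6 kcal/mol; the step told here lies under that range. On a further step of the class take 1.4 kcal/mol off the electronic barrier and keep a margin of 0.8 kcal/mol: that held in at least four of five counted steps. 41.3 kcal/mol less 1.4 kcal/mol leaves 39.9 kcal/mol; computed: 39.0 kcal/mol; the gap, 0.9 kcal/mol, lies outside the margin.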